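What can be read off before any number is admitted? `O=C(NC[CH2:6]n1ccnc1)c1ccc(Cl)c(Cl)c1.O=C1c2ccccc2C(=O)[N:5]1[O:9]>>O=C(NC[CH:6]n1ccnc1)c1ccc(Cl)c(Cl)c1.O=C1c2ccccc2C(=O)[N:5]1[OH:9]`. In the substrate, C6 carries H6, the imidazole ring through one of its ring nitrogens, and a methylene carbon. That methylene carbon is bound to the amide nitrogen, and the amide carbonyl sits on the dichlorophenyl ring. In the phthalimide oxyl, O9 is bound to N5 alone, and N5 stands between two carbonyl carbons. The ring system of this partner is a five-membered ring fused to a benzene ring. As drawn, the step is a hydrogen atom transfer to the phthalimide N-oxyl radical. H6-O9 forms and C6-H6 breaks.

Do the imidazole ring on C6 and the carbonyl groups beside N5 alter the geometry of this transfer? The drawing leaves that open, and the lengths have to be taken one at a time. What is the reference for the breaking bond? The substrate has C6-H6 of length 1.09 Å at the reactant end. And the reference for the forming bond? The optimised structure of the product has an H6-O9 separation of 0.98 Å at the path's product end. How far from each of its two neighbours does H6 stand at the saddle point? The calculation finds lengths of 1.25 Å for H6-O9 and 1.29 Å for C6-H6 in the transition state.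

One more bond needs checking. The line between N5 and O9 is drawn single on both sides, so the drawing is silent on it. What do the computed geometries say? They give N5-O9 of length 1.25 Å at the start of the path, N5-O9 measuring 1.32 Å at the saddle point and N5-O9 measuring 1.36 Å in the path's last minimum.

Only the energies remain to be established: how high does the barrier lie, and where do the products lie? For these, gas-phase free energy (298 K, 1 atm, low modes after Grimme) is meant, counted from the two partners' complex. Behind energies and geometries stands OrbMol v2 (a neural network potential). The potential was built to copy ωB97M-V/def2-TZVPD. The electronic energies were corrected by a small network taught on related steps at the potential's target DFT level. The transfer of H6 from C6 to O9 faces a barrier that comes to 25.8 kcal/mol. The step closes with a reaction energy that comes to 10.0 kcal/mol between the minima at either end, the products staying together as one complex. The start is one located arrangement of the partners, in one conformer, which need not be the lowest. A hydrogen bond that is not drawn joins the former H6 to a ring nitrogen (three bonds from C6) at the end. Not drawn is a hydrogen bond at the saddle point and at the end, from a hydrogen on nitrogen that stays on its atom to a carbonyl oxygen (two bonds from N5). The thermal terms were taken from the uncorrected potential.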